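Question: how does the aldehyde `O=C=N[CH2:6][CH:5]=[O:1]` split off carbon monoxide, how high is the barrier, and what does the transition state look like?

The forecaster could see the drawn structures, the list of bonds that change, the level of theory and the medium. It could see no energy, no length and no bond order from the calculation. The structures say this much. H5 sits on the formyl carbon C5, which is joined to the methylene carbon C6, and C6 carries the isocyanate group through its nitrogen. In the products `[O+:1]#[C-:5]` and `O=C=N[CH3:6]`, C5 has left with O1, and C6 has become a methyl carbon. C6-H5 forms, C5-H5 breaks, and C6-C5 breaks, all within the one step `O=C=N[CH2:6][CH:5]=[O:1]>>[O+:1]#[C-:5].O=C=N[CH3:6]`.

The forecaster pictured H5 bridging C5 and C6 while C6-C5 stretches. It reasoned that such a hydrogen shift tied to the cleavage of a carbon-carbon bond should be very costly, since the hydrogen would be only partly bonded to either carbon on the way. It thought that the isocyanate group could take up some negative charge building on C6, so that the barrier should come out somewhat eased yet still very high. The forecaster argued that the product side demands complete loss of C6-C5 and a complete C6-H5 bond, and that the reverse insertion would itself be strongly activated. It concluded that the transition state should be late. C6-C5 was expected to be stretched well beyond a single bond, and C5-H5 was expected to be appreciably elongated.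

Now the geometry of the optimised saddle point, where three of the four named atoms form a ring. The carbon-carbon bond starts with C6-C5 measuring 1.52 Å at the reactant end of the path, and the saddle point has C6-C5 measuring 2.20 Å at the transition state. The forecast of 2.05 Å for C6-C5 was 0.15 Å too short, which counts as a hit. The formyl bond to hydrogen begins with C5-H5 measuring 1.12 Å at the reactant end of the path, and the calculation then finds C5-H5 measuring 1.09 Å at the transition state. On this length, the forecast of 1.38 Å for C5-H5 was 0.29 Å too long. The new contact shows C6-H5 measuring 1.88 Å, to be set beside C6-H5 measuring 1.10 Å at the product end of the path.

How far have the bonds come? For what follows, the charges are IAO charges and the bond orders are of Wiberg's kind, in the IAO basis, at B3LYP-D3(BJ)/def2-SVP. In these terms C6-C5 has covered 42% of the way to its product bond order at the transition state, while C5-H5 has covered 5% of the way to its product bond order and C6-H5 has covered 5% of the way to its product bond order. On average the three forming and breaking bonds stand at 17% of their change in bond order, and the structure has a synchronicity of 0.28 at the transition state. As to where the saddle point lies along the path, the blind forecast that the transition state would be late does not hold: this is an early transition state.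

The motion across the top belongs to a single imaginary frequency of 1489i cm-1, and C6-H5 makes up 94% of the stretching of the three forming and breaking bonds in the imaginary mode.

Last comes the energy. The convention: barriers are counted from the minimum at the reactant end of the path; unless something else is named they are given in electronic energy, in the gas phase, at M06-2X/def2-TZVP//B3LYP-D3(BJ)/def2-SVP. The two ends of the path are linked by a reaction energy of -0.2 kcal/mol in electronic energy between the minima at the two ends of the path at M06-2X/def2-TZVP//B3LYP-D3(BJ)/def2-SVP in the gas phase. Between them the computed profile has a barrier in electronic energy above the minimum at the reactant end of the path at M06-2X/def2-TZVP//B3LYP-D3(BJ)/def2-SVP in the gas phase that comes to 83.2 kcal/mol. For the height of the step, the blind forecast of 80.0 kcal/mol for the barrier in electronic energy above the minimum at the reactant end of the path at M06-2X/def2-TZVP//B3LYP-D3(BJ)/def2-SVP in the gas phase was 3.2 kcal/mol too low.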